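Note to self, one swap only: the cyclopentyl group at the end of the two-carbon chain becomes a 3,5-difluorophenyl group. The cyclopentyl member runs as `C1CCC(CC[S@@H+:1][SiH2-:9])C1>>C1CCC(CC[S:1][SiH3:9])C1`, and the other member starts from `Fc1cc(F)cc(CC[SH+:1][SiH2-:9])c1`. In both, H1 moves from S1 to Si9: Si9-H1 forms and S1-H1 breaks. The swapped group sits on neither reacting atom and next to neither, with two methylene carbons between it and S1.

Open questions for a group this far out: does the barrier move at all, and in which direction? Do the bonds at the saddle point notice? Does the end of the step notice?

Convention for these notes: unless something else is named, an energy here is an electronic energy at ωB97M-V/def2-TZVP on geometries from B3LYP-D3(BJ)/def2-SVP in the gas phase and a barrier is counted from the reactant at its lowest located minimum. With both members computed, from the cyclopentyl member to the 3,5-difluorophenyl member the barrier in electronic energy above the reactant at its lowest located minimum at ωB97M-V/def2-TZVP//B3LYP-D3(BJ)/def2-SVP in the gas phase goes up by 1.9 kcal/mol, from 19.2 kcal/mol to 21.1 kcal/mol.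

Now the saddle points, one bond at a time. The charges are IAO charges and the bond orders are of Wiberg's kind, in the IAO basis, at B3LYP-D3(BJ)/def2-SVP. The chain hangs on S1. The next bond to ask about is S1-H1, the one that breaks at that atom. How long is it in each member? S1-H1 at the transition state of the 3,5-difluorophenyl member, 1.66 Å, is longer than that bond at the transition state of the cyclopentyl member, 1.62 Å.

Then both bonds of the moving hydrogen, with Si9-H1 now in view. The cyclopentyl saddle point shows lengths of 1.66 Å for Si9-H1 and 1.62 Å for S1-H1 at the transition state of the cyclopentyl member, and the 3,5-difluorophenyl saddle point shows lengths of 1.64 Å for Si9-H1 and 1.66 Å for S1-H1 at the transition state of the 3,5-difluorophenyl member. Across the pair, the two members are about the same in the Si9-H1 distance, the charge on S1 and the charge on H1, all at the transition state.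

What charge sits on the silicon? The cyclopentyl member has a charge of 0.17 e on Si9 at the transition state of the cyclopentyl member, and the 3,5-difluorophenyl member has a charge of 0.19 e on Si9 at the transition state of the 3,5-difluorophenyl member.

How evenly do the two bonds change within each member? Si9-H1 and S1-H1 are about equally far along at the transition state of the cyclopentyl member, and S1-H1 and Si9-H1 are about equally far along at the transition state of the 3,5-difluorophenyl member. Placed along the path, the transition state of the cyclopentyl member is central, while the transition state of the 3,5-difluorophenyl member is late.

Where does the step end? The reaction energy in electronic energy between the reactant and the product, each at its lowest located minimum at ωB97M-V/def2-TZVP//B3LYP-D3(BJ)/def2-SVP in the gas phase for the cyclopentyl member, -44.2 kcal/mol, and that for the 3,5-difluorophenyl member, -44.3 kcal/mol, are about the same.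

To close, with the two barriers side by side once more, the barrier in electronic energy above the reactant at its lowest located minimum at B3LYP-D3(BJ)/def2-SVP in the gas phase for the 3,5-difluorophenyl member, 17.1 kcal/mol, is higher than that for the cyclopentyl member, 15.4 kcal/mol.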